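I start with what the forecaster had. It saw the structures, the bonds that change, the level and the medium. It saw no number from the calculation. I write the step down as drawn: `CNC(=O)[c:8]1[n:7][n:4][cH:10][n:9][n:11]1.NC(=O)[CH:3]=[CH2:1]>>CNC(=O)[C@@:8]12[N:7]=[N:4][C@@H:10]([N:9]=[N:11]1)[CH2:1][C@H:3]2C(N)=O`.

The step drawn here, read from left to right, is a Diels-Alder reaction of an azine with an alkene or allene.

Partner A is `CNC(=O)[c:8]1[n:7][n:4][cH:10][n:9][n:11]1`, which bears N4, N7, C8, N9, C10 and N11, and partner B is `[CH2:1]=[CH:3]C(N)=O`, which bears C1 and C3. I read the structures before anything else. Partner A is one ring of six atoms, four of them nitrogen. The methylamide group stands on C8, and C10 carries a hydrogen. In partner B the primary amide group stands on C3, and C1 is the methylene end. Two bonds form, C8-C3 and C10-C1. C3-C1 drops to a single bond. N7-N4 and N11-N9 are double bonds in the product as drawn.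

The forecaster reasoned that the nitrogen-rich ring would have a low empty orbital. It expected the filled orbital of the alkene to donate into that ring. It thought partner B a mediocre donor because of its conjugated amide group. It reasoned that this would push the barrier up. It reasoned that an avid ring would pull the barrier back. The forecaster expected the filled alkene orbital to be largest on C1. It thought C10 open and well suited to take that attack. It reasoned that the methylamide group on C8 would get in the way of C3. The forecaster expected C8-C3 to be distinctly longer than C10-C1 at the transition state. It reasoned that a weak donor would have to come fairly close before enough charge moved. It reasoned that the long C8-C3 distance would keep the transition state from being late. The forecaster concluded that the transition state would be central.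

Now I turn to the calculation, one item at a time. Here the level is ωB97M-V/def2-TZVP//B3LYP-D3(BJ)/def2-SVP in the gas phase, energies are told in electronic energy and a barrier is measured from the complex of the two partners, save where something else is named.

How high is the climb? On the geometries optimised at B3LYP-D3(BJ)/def2-SVP, the saddle point's and those of the minima on both sides, the barrier in electronic energy above the complex of the two partners in the gas phase comes to 12.4 kcal/mol at B3LYP-D3(BJ)/def2-SVP, 11.6 kcal/mol at B3LYP-D3(BJ)/6-31G(d), 14.1 kcal/mol at M06-2X/def2-TZVP, 9.8 kcal/mol at PBE0-D3(BJ)/def2-TZVP and 14.8 kcal/mol at ωB97M-V/def2-TZVP. The blind forecast of 22.0 kcal/mol for the barrier in electronic energy above the complex of the two partners at ωB97M-V/def2-TZVP//B3LYP-D3(BJ)/def2-SVP in the gas phase was 7.2 kcal/mol too high.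

I go on to the far end of the path. Next comes a reaction energy that comes to -23.8 kcal/mol between the minima at the two ends of the path, in electronic energy at ωB97M-V/def2-TZVP//B3LYP-D3(BJ)/def2-SVP in the gas phase. The path has a single stage.

What do the separate partners offer? The gap from the HOMO of partner B to the LUMO of partner A at B3LYP-D3(BJ)/def2-SVP, 3.5 eV, is smaller than the gap from the HOMO of partner A to the LUMO of partner B at B3LYP-D3(BJ)/def2-SVP, 5.9 eV.

I look at what the saddle point costs each partner. The electronic distortion energy of partner A at B3LYP-D3(BJ)/def2-SVP in the gas phase, 19.6 kcal/mol, is larger than that of partner B, 8.0 kcal/mol. The same geometry carries an electronic interaction energy of -27.6 kcal/mol between the two distorted partners at the transition state at B3LYP-D3(BJ)/def2-SVP in the gas phase.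

Now the bond at the amide-bearing end of partner B. The saddle point has C8-C3 measuring 2.24 Å at the transition state. The forecast of 2.50 Å for C8-C3 was 0.26 Å too long.

I move to the methylene end. Here I find C10-C1 measuring 2.08 Å. The forecast of 2.15 Å for C10-C1 was 0.07 Å too long, which counts as a hit.

I want the yardstick for both distances. The product end of the path has C8-C3 measuring 1.57 Å at the product end of the path and C10-C1 measuring 1.55 Å.

My last question is how far the bonds have come. Bond orders are Wiberg bond orders in the IAO basis and charges are IAO charges, at B3LYP-D3(BJ)/def2-SVP. The saddle point has C8-C3 with a bond order of 0.31 at the transition state and C10-C1 with a bond order of 0.40. In the ring I note N7-N4 with a bond order of 1.62 and N11-N9 with a bond order of 1.59. C8-C3 has covered 33% of the way to its product bond order, and C10-C1 has covered 42% of the way to its product bond order. The two forming bonds have made 38% of their change in bond order on average. The blind forecast that the transition state would be central does not hold: the transition state is early.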